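What sits on the reacting atoms? The drawing settles that much: `O=c1o[cH:2][cH:7][cH:1][cH:4]1.Cl[CH:6]=[CH2:8]>>O=C1O[C@H:2]2[CH:7]=[CH:1][C@@H:4]1[CH2:8][C@@H:6]2Cl`. In `O=c1[cH:4][cH:1][cH:7][cH:2]o1`, C2 carries the ring oxygen, and C4 stands next to the carbonyl carbon of the lactone. In `[CH2:8]=[CH:6]Cl`, C6 bears the chlorine, and C8 is the unsubstituted methylene end. The drawing demands two new bonds, C4-C8 and C2-C6, and C8-C6 drops to a single bond.

The step drawn here, read from left to right, is a Diels-Alder reaction of a 2-pyrone with an alkene.

By bond order is meant the Wiberg bond order in the IAO basis.

What might these groups lead one to suspect? The forecaster reasoned that the ring oxygen would push electron density onto C2, which is probably mistaken, as that oxygen's donation goes mainly to C7 and C4. It reasoned that the carbonyl would pull density away from C4, which is probably also mistaken, as the carbonyl draws mainly on C1 and C2. The forecaster thought that the chlorine would leave C6 electron poor and push density onto C8. It concluded that C2-C6 should change before C4-C8. It expected one stage for the whole path because the alkene would be only weakly polarized. The forecaster reasoned that the ring would be a reluctant diene because its conjugation with the lactone would have to be disrupted. It expected a barrier slightly above that of an unsubstituted diene with an unactivated alkene. The forecaster concluded that the transition state should lie centrally because the step should be moderately exothermic.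

Suspicion needs terms before it can be tested. What follows is electronic energy at B3LYP-D3(BJ)/def2-SVP in the gas phase, with each barrier counted from the complex of the two partners, wherever nothing else is named.

How far is C4 from C8, and C2 from C6, near the start of the stretch? 1% into the stretch of the path in which the bonds change, the electronic energy at B3LYP-D3(BJ)/def2-SVP in the gas phase stands at 9.6 kcal/mol above the complex of the two partners; C4-C8 is 2.65 Å long (bond order 0.06), C2-C6 is 2.64 Å long (0.05).

Where does the transition state lie? The transition state is reached at 46% of the stretch of the path in which the bonds change.

How high is that pass between the two partners? The calculation puts it at a 25.9 kcal/mol barrier in electronic energy above the complex of the two partners at ωB97M-V/def2-TZVP//B3LYP-D3(BJ)/def2-SVP in the gas phase. The path itself carries a 23.1 kcal/mol barrier in electronic energy above the complex of the two partners at B3LYP-D3(BJ)/def2-SVP in the gas phase. The blind forecast of 26.0 kcal/mol for the barrier in electronic energy above the complex of the two partners at B3LYP-D3(BJ)/def2-SVP in the gas phase was 2.9 kcal/mol too high.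

And how do C4-C8 and C2-C6 compare at that saddle point? At the transition state, C4-C8 and C2-C6 are about equally far along. On position, the blind forecast that the transition state would be central does not hold: early or late is judged here by the bond orders: on average the two forming bonds have come 39% of their way at the transition state (early under 40%, late over 60%), which makes it early; the place on the way, in per cent of the stretch, is a second measure.

Do C2-C6 and C4-C8 change one after the other? C2-C6 has made half of its change by 53% of the stretch of the path in which the bonds change; C4-C8 has made half of its change by 54% of that stretch. The blind forecast that C2-C6 would change before C4-C8 along the path stays open: the calculation does not settle it.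

Now the shape of the path. The forecast that the path would run in one stage holds: along the path the bonds change in one stage.

What lengths do C4-C8 and C2-C6 reach near the close of the stretch? 98% into the stretch of the path in which the bonds change, the electronic energy at B3LYP-D3(BJ)/def2-SVP in the gas phase stands at 12.3 kcal/mol below the complex of the two partners; C4-C8 is 1.71 Å long (bond order 0.90), C2-C6 is 1.64 Å long (0.92).

The point at 98% of that stretch is not the path's end: its energy stands 8.6 kcal/mol above the minimum at the product end of the path. The step carries a reaction energy of -20.9 kcal/mol in electronic energy between the minima at the two ends of the path at B3LYP-D3(BJ)/def2-SVP in the gas phase.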